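Before any calculation, a forecaster had the drawn structures of one step, the list of bonds that change, the level and the medium, and it had no computed number at all. The step is `C1CC([C:2]2=[CH:9][CH2:5]S[CH2:1]2)C1>>C1CC([c:2]2[cH:9][cH:5]s[cH:1]2)C1.[H][H]`. As drawn, from left to right, this step is a loss of dihydrogen from a five-membered ring (a 1,4-elimination across the ring).

The reactant `[CH:9]1=[C:2](C2CCC2)[CH2:1]S[CH2:5]1` has a five-membered ring of four carbons and one sulfur. The sulfur is flanked by the two methylene carbons C1 and C5. The double bond C2-C9 joins the two carbons next to them, and C2 carries the cyclobutyl group. H1 sits on C1 and H5 sits on C5, so H1-C1 and C5-H5 break and H1-H5 forms. The products are the ring `c1cc(C2CCC2)cs1`, with the cyclobutyl group still in place, and dihydrogen, `[H][H]`.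

The forecaster reasoned that two strong carbon-hydrogen bonds would have to be largely broken while the hydrogen-hydrogen bond was only partly formed. It reasoned that the two hydrogens would also have to approach each other across the ring. The forecaster thought that the developing pi system of the product and the sulfur lone pair would help in the transition state. It judged that the cyclobutyl group on C2 would matter very little. From these points the forecaster inferred a numerical value for the barrier. The forecaster pictured a transition state symmetric in the two breaking bonds. Each of them should stand well beyond its ordinary length at that point. The new bond between H1 and H5 should be largely formed and still somewhat longer than in free dihydrogen. The forecaster concluded that the transition state would be central overall.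

The calculation locates a transition state with a single imaginary frequency of 1519i cm-1. The C1 side of the ring starts from an H1-C1 distance of 1.10 Å at the reactant end of the path and reaches an H1-C1 distance of 1.54 Å at the transition state. The forecast of 1.48 Å for H1-C1 came out 0.06 Å too short, which counts as a hit. On the C5 side the values are a C5-H5 distance of 1.10 Å at the reactant end of the path and a C5-H5 distance of 1.54 Å at the transition state. Between the two hydrogens the optimised structure has an H1-H5 distance of 1.03 Å. The forecast of 1.02 Å for H1-H5 came out 0.01 Å too short, which counts as a hit. Dihydrogen closes the path with an H1-H5 distance of 0.76 Å at the product end of the path. The motion across the barrier can be read from the imaginary mode. Of the stretching of the three forming and breaking bonds in the imaginary mode, H1-H5 makes up 49%. Of the stretching of the three forming and breaking bonds in the imaginary mode, H1-C1 makes up 25%, and of the stretching of the three forming and breaking bonds in the imaginary mode, C5-H5 makes up 26%.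

By bond order is meant the Wiberg bond order in the IAO basis, by charge the IAO charge. How far has each bond come? The bonds to the leaving hydrogens show an H1-C1 bond order of 0.45 at the transition state and a C5-H5 bond order of 0.45, and the bond between the hydrogens shows an H1-H5 bond order of 0.45. Inside the ring stand a C1-C2 bond order of 1.25, a C9-C5 bond order of 1.28 and a C2-C9 bond order of 1.58. The leaving hydrogens can be followed by their charges as well. H1 carries 0.14 e on H1 at the reactant end of the path and 0.01 e on H1 at the transition state. H5 carries 0.14 e on H5 at the reactant end of the path and 0.00 e on H5 at the transition state. H1-H5 stands at 45% of its change in bond order. H1-C1 and C5-H5 are about equally far along at the transition state, and H1-C1 stands at 52% of its change in bond order at the transition state. On average the three forming and breaking bonds stand at 50% of their change in bond order, with a synchronicity of 0.95 at the transition state. The blind forecast that the transition state would be central holds: this is a central transition state. Along the path the bonds change in one stage, and along the path H1-C1 and C5-H5 change together.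

That leaves the energy of the step. What follows is enthalpy at B3LYP-D3(BJ)/def2-SVP in the gas phase, with each barrier counted from the minimum at the reactant end of the path, wherever nothing else is named. The step comes with a reaction energy that comes to 9.5 kcal/mol in enthalpy between the minima at the two ends of the path at B3LYP-D3(BJ)/def2-SVP in the gas phase. The choice of medium is the next question. At B3LYP-D3(BJ)/def2-SVP, in electronic energy, the SMD (solvation model based on density) continuum model of acetonitrile in place of the gas phase moves the barrier, counted from the reactant at its lowest located minimum, by 0.5 kcal/mol: the two values count as about the same. At B3LYP-D3(BJ)/def2-SVP, in electronic energy, the SMD (solvation model based on density) continuum model of toluene in place of the gas phase moves the barrier, counted from the reactant at its lowest located minimum, by 0.7 kcal/mol: the two values count as about the same. For the barrier itself, the calculation reports a 61.7 kcal/mol barrier in enthalpy above the minimum at the reactant end of the path at B3LYP/6-31G(d)//B3LYP-D3(BJ)/def2-SVP in the gas phase. Beside that stands a 59.9 kcal/mol barrier in enthalpy above the minimum at the reactant end of the path at M06-2X/def2-TZVP//B3LYP-D3(BJ)/def2-SVP in the gas phase. A third figure is a 61.7 kcal/mol barrier in enthalpy above the minimum at the reactant end of the path at ωB97X-D/6-311+G(d,p)//B3LYP-D3(BJ)/def2-SVP in the gas phase. Finally there is a 55.4 kcal/mol barrier in enthalpy above the minimum at the reactant end of the path at B3LYP-D3(BJ)/def2-SVP in the gas phase. The blind forecast of 42.0 kcal/mol for the barrier in enthalpy above the minimum at the reactant end of the path at B3LYP-D3(BJ)/def2-SVP in the gas phase came out 13.4 kcal/mol too low.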